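`C[C:9](C)=[CH:4][CH2:7][O:6][S@:8](=O)C1CC1>>C[C:9](C)([CH:4]=[CH2:7])[S:8](=O)(C1CC1)=[O:6]`

`C[C:9](C)=[CH:4][CH2:7][O:6][S@:8](=O)c1ccncc1>>C[C:9](C)([CH:4]=[CH2:7])[S:8](=O)(c1ccncc1)=[O:6]`

The two reactions drawn here belong to one class: read from left to right, each is a [2,3] rearrangement of an allyl sulfinate to an allyl sulfone.

Same in both reactions: an allyl chain on a sulfinate oxygen. C7 is a methylene carbon bound to O6 and to C4, and C4 is double-bonded to C9, which carries two methyl groups. O6 is bound to S8, and S8 also has an unlabelled oxygen drawn double-bonded to it. In both reactions C9-S8 forms and C7-O6 breaks. Also as drawn, C4-C7 rises to a double bond, C9-C4 drops to a single bond, and O6-S8 rises to a double bond. The reacting atoms form a ring of five atoms: C9, C4, C7, O6, S8.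

The one change is the group on S8. In the cyclopropyl member it is a three-membered carbon ring, joined through one ring carbon. In the 4-pyridyl member it is a six-membered ring holding one nitrogen, joined through the carbon opposite that nitrogen. Either way the group sits directly on S8, a reacting atom that gains a bond to C9.

The products are allyl sulfones. S8 holds two doubly bonded oxygens, the unchanged group and C9. C9 carries its two methyl groups and C4, and C7 is a methylene end.

Which barrier is the lower is said only for gaps over 1.0 kcal/mol; no structure is optimised anew for either level: the geometries are those of B3LYP-D3(BJ)/def2-SVP; the two barriers have the same kind of zero: the reactant at its lowest located minimum; electronic energy and the gas phase apply to every barrier here.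

The barriers at M06-2X/def2-TZVP are 35.4 kcal/mol for the cyclopropyl member and 37.3 kcal/mol for the 4-pyridyl member; the cyclopropyl member's is the lower by 1.9 kcal/mol.

For the cyclopropyl member the barrier at ωB97M-V/def2-TZVP is 33.6 kcal/mol, for the 4-pyridyl member it is 35.3 kcal/mol; between the two lies a gap of 1.7 kcal/mol, the cyclopropyl member being the lower.

Between M06-2X/def2-TZVP and ωB97M-V/def2-TZVP the two barriers move by -1.8 kcal/mol (the cyclopropyl member) and -2.0 kcal/mol (the 4-pyridyl member); the gap between the two, counted as the 4-pyridyl member's barrier less the cyclopropyl member's, changes from +1.9 kcal/mol to +1.7 kcal/mol, by 0.2 kcal/mol.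

Taking the counted pairs of the class together, 69 pairs of 54 reactions, the sizes of the moves have these medians: 1.3 kcal/mol for a barrier, 0.2 kcal/mol for a gap; for eight of ten gaps the move is 0.5 kcal/mol or less; taken over the 46 pairs whose gap is called at M06-2X/def2-TZVP: the same order at ωB97M-V/def2-TZVP in 40, the other order in none, too close to call in 6; the class's count takes in this pair too.

If a further pair of this class is in question, the gap at ωB97M-V/def2-TZVP is estimated as the gap at M06-2X/def2-TZVP, plus or minus 0.5 kcal/mol in eight cases of ten; the barriers themselves move at least twice as far: 1.3 kcal/mol in the median against 0.2 kcal/mol; the 0.5 kcal/mol comes from the spread of the gaps' moves and says nothing of the error of either level.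

Worked on this pair: a move of 0.2 kcal/mol, within the allowance of 0.5 kcal/mol; the order of the two holds, with the cyclopropyl member the lower at M06-2X/def2-TZVP as at ωB97M-V/def2-TZVP.

How often such an estimate holds was counted on some computed cases of the class; for further cases it may hold less often.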